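Which groups sit on or next to the reacting atoms in `C[C@H:2]1[C:6](c2cccc([N+](=O)[O-])c2)=[CH:8][CH2:7][S:3]1(=O)=O>>C/[CH:2]=[C:6](/c1cccc([N+](=O)[O-])c1)[CH:8]=[CH2:7].O=[S:3]=O`?

The step drawn here, read from left to right, is a cheletropic loss of sulfur dioxide from a 3-sulfolene to a diene.

The reactant `C[C@H:2]1[C:6](c2cccc([N+](=O)[O-])c2)=[CH:8][CH2:7][S:3]1(=O)=O` is a ring of five atoms, read round as C2, C6, C8, C7 and S3. S3 carries two oxygens, each drawn with a double bond, and its other two bonds run to C2 and C7. C2 carries a methyl group and one hydrogen, and it is the one stereocentre drawn in the ring. C7 is a methylene carbon with two hydrogens. C6 carries the aryl group, a phenyl ring with a nitro group meta to the point of attachment. C8 carries one hydrogen, and the one carbon-carbon double bond of the ring joins C8 to C6.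

What happens at sulfur? Both of its bonds to carbon are lost: C2-S3 breaks and C7-S3 breaks. The ring is open, and S3 departs with its two oxygens as `O=S=O`.

What becomes of the four carbons? They stay linked in the same sequence, and only the bond orders between them change. C2-C6 rises to a double bond, C8-C7 rises to a double bond, and C6-C8 drops to a single bond.

What does each end of the new diene bear? In `C/[CH:2]=[C:6](/c1cccc([N+](=O)[O-])c1)[CH:8]=[CH2:7]`, C7 is now a methylene end. C2 keeps its methyl group and its hydrogen and is no longer a stereocentre. The aryl group stays on C6, and C8 keeps its hydrogen.

Electronic energies in the gas phase, barriers from the reactant at its lowest located minimum; both levels on geometries from B3LYP-D3(BJ)/def2-SVP. Between M06-2X/def2-TZVP and ωB97M-V/def2-TZVP this step's barrier moves by +2.1 kcal/mol: from 34.8 kcal/mol to 36.9 kcal/mol. Of its class 477 steps are computed alike: for them that move has a median of +2.1 kcal/mol, and eight of ten lie between +1.7 kcal/mol and +2.7 kcal/mol: this step lies inside that span. A next step of this class computed alike: its barrier at M06-2X/def2-TZVP plus the class's median, give or take 0.6 kcal/mol, is what to expect at ωB97M-V/def2-TZVP: it held in eight of ten or more of these steps. For this step too the sum came within the allowance: 36.9 kcal/mol, 0.0 kcal/mol from its barrier at ωB97M-V/def2-TZVP.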